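`C[C@H](Nc1c[n:2]cc(NCCOc2ccccc2)c1)c1ccccc1.[CH3:7][Cl:9]`

N2-C7 is the bond to make and C7-Cl9 the bond to break in `C[C@H](Nc1c[n:2]cc(NCCOc2ccccc2)c1)c1ccccc1.[CH3:7][Cl:9]>>c1(OCCNc2cc(c[n+:2]([CH3:7])c2)N[C@H](c2ccccc2)C)ccccc1.[Cl-:9]`. What happens here is a substitution of halide by a pyridine-type nitrogen. N2 is the ring nitrogen of the substrate, a six-membered ring carrying two nitrogen substituents, and C7 is the methyl carbon of the chloromethane. In the products N2 bears that methyl group and a formal positive charge, and Cl9 stands apart as chloride.

When someone hands me a computed barrier for a step like this, I ask three plain things. How high is it? Which kind of energy went into that number? And from where was it counted? Throughout, numbers mean gas-phase electronic energy, measured from the separated molecules, save where noted. The source of the energies and structures is OrbMol v2 (a neural network potential). This step has a 23.7 kcal/mol barrier, in electronic energy, above the separated molecules. The path started from one initial conformer.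

That figure is bare electronic energy. What does it become in free energy? The treatment of low modes after Grimme places the entropy of each vibration between that of a harmonic oscillator and that of a free rotor, closer to the rotor the softer the vibration, while zero-point energy and enthalpy stay harmonic. The same step then shows a 36.3 kcal/mol barrier, in free energy (1 atm, 298 K, low modes after Grimme), above the separated molecules. On the scale of free energy, the barrier from the separate molecules stands 12.6 kcal/mol above its value in electronic energy.

Now the zero. Is the count made from the isolated molecules, or from the two partners once they have come together? The same saddle point also carries a 30.8 kcal/mol barrier, in electronic energy, above the complex of the two partners. From the complex of both partners the electronic barrier is 7.1 kcal/mol higher than from the isolated molecules. The free-energy counterpart is a 32.2 kcal/mol barrier, in free energy, above the complex of both partners. The potential approximates ωB97M-V with def2-TZVPD.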